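`C/[N:1]=[C:4](\C)[CH:6]=[CH2:5].[H][H]`

Three bonds have to be made in this step and one has to be broken: C6-Ha, N1-Hb and C4-C5 form, and Hb-Ha breaks. The drawn structures say what this amounts to. In `C/[N:1]=[C:4](\C)[CH:6]=[CH2:5]` the nitrogen N1 is doubly bonded to C4, which carries a methyl group and the vinyl unit of C6 and C5. The partner is `[H][H]`. In the product `C[NH:1][C:4]1(C)[CH2:5][CH2:6]1` each hydrogen atom has found a new place, Hb on N1 and Ha on C6. C4 is now joined to C5 as well as to C6, so a ring of three carbon atoms has closed. C4-N1 drops to a single bond, and C6-C5 drops to a single bond too.

At the saddle point the reacting atoms form a ring of six atoms. That saddle point and the minima on both sides of it were optimised at B3LYP-D3(BJ)/def2-SVP in the gas phase; the other levels are single points on those structures.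

Two questions are open for a review of this case. By how much does the barrier of this one step differ when it is evaluated at another level? And how high is it at each?

A convention comes before any energy: energies are given in electronic energy at B3LYP-D3(BJ)/def2-SVP in the gas phase, unless something else is named, and a barrier is counted from the separated molecules.

The shifts are taken one level at a time. In the calculation, set against B3LYP-D3(BJ)/def2-SVP, M06-2X/def2-TZVP//B3LYP-D3(BJ)/def2-SVP raises the barrier, counted from the separated molecules, by 7.6 kcal/mol, both in electronic energy in the gas phase. For the remaining level, set against B3LYP-D3(BJ)/def2-SVP, ωB97M-V/def2-TZVP//B3LYP-D3(BJ)/def2-SVP raises the barrier, counted from the separated molecules, by 6.9 kcal/mol, both in electronic energy in the gas phase.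

The barriers themselves come in the same order of levels. For the addition of the hydrogen molecule with ring closure, the barrier in electronic energy above the separated molecules in the gas phase, always with the saddle point and the minima on both sides as optimised at B3LYP-D3(BJ)/def2-SVP, comes to 49.6 kcal/mol at B3LYP-D3(BJ)/def2-SVP, 57.1 kcal/mol at M06-2X/def2-TZVP and 56.5 kcal/mol at ωB97M-V/def2-TZVP.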